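Two aromatic ring systems meet at one single bond in `[c:4]1(ccc[cH:3][c:8]1-[c:1]1[cH:5]cnc2[c:6]1cnc(-c1[nH]nc(n1)C)c2O)[O:2]C`, compound P: a benzene ring is joined through C8-C1 to a pair of fused pyridine rings, and that pair also carries a hydroxy group and a triazole ring with a methyl group on it. In each the step is the passage of two linked aromatic rings through one plane. Of the four atoms beside the axis of compound P, C6 belongs to a fused ring, C5 bears a hydrogen, C4 bears a methoxy group and C3 bears a hydrogen. Both energies and geometries rest on OrbMol v2 (a neural network potential).

The second case is `[cH:11]1cc(C(NC)=O)c[c:9](OC)[c:13]1-[c:14]1[c:16]2[cH:10]n[nH]c2cc([cH:12]1)C(F)(F)F`, compound Q, where C14-C13 joins an indazole, a benzene ring fused to a pyrazole ring, to a separate benzene ring. The indazole carries a trifluoromethyl group on its benzene ring, and the separate ring carries a methyl amide across from C13. Around C14-C13 of compound Q, C12 bears a hydrogen, C16 belongs to a fused ring, C11 bears a hydrogen and C9 bears a methoxy group.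

The third is `c12[c:21](cccc2)[c:20](-[c:22]2[cH:17]cc(c[c:18]2[O:23]C)C(N2[C@@H]3CC(C[C@](C)(C2)C3)(C)C)=O)[cH:24]o1`, compound R, where C22-C20 joins a benzene ring to the furan ring of a benzofuran. An amide sits across from C22, and its nitrogen belongs to a bridged bicyclic amine bearing methyl groups. Next to the axis of compound R, C17 bears a hydrogen, C18 bears a methoxy group, C24 bears a hydrogen and C21 belongs to a fused ring.

How do the barriers rank, when each turn must carry a methoxy group and a fused ring past their neighbours, and when only compound R has a furan ring at the axis?

Take the paths one at a time, beginning with the fused pyridine pair. The twist of one ring against the other of compound P moves from about 65° through 12° at the saddle to about 65°. At the saddle point C4 of compound P faces C5 and C3 faces C6. Where C4 of compound P passes C5, the nearest approach is O2···H5 at 1.99 Å.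

The indazole turns against its benzene partner in the same manner. The twist about C14-C13 of compound Q goes from about 50° in the first minimum to 0° at the transition state and to about 50° in the second minimum. In the flat form of compound Q C16 lines up with C11, and C12 with C9. At the transition state, where C16 of compound Q meets C11, H10···H11 is down to 1.74 Å.

The benzofuran makes the same passage against its own benzene partner. The twist about C22-C20 of compound R is about 35° in the first minimum, 0° at the saddle point and about 35° in the second minimum. At the transition state C18 of compound R faces C24 and C17 faces C21. At the saddle point, where C18 of compound R meets C24, O23···H24 is down to 2.17 Å.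

Gas-phase electronic energy is meant, measured from the starting form. Reaching the transition state from the first minimum takes a climb of 17.4 kcal/mol to the saddle point for compound P. The other two paths require an 8.3 kcal/mol barrier for compound Q and a 2.2 kcal/mol barrier for compound R. Each barrier comes from one starting conformer only. End minus start of compound P is 0.0 kcal/mol, too little to call one the lower. From the lowest barrier to the highest the order is compound R, compound Q, compound P. The end minus the start of compound Q is 0.1 kcal/mol, too little to call one the lower. Each molecule has one located saddle point here, and others may exist. The end minus the start of compound R is 0.1 kcal/mol, too little to call one the lower. The potential aims to copy ωB97M-V in def2-TZVPD. Compound P carries its triazole ring, compound Q its trifluoromethyl group and compound R its bridged amine. The molecules differ in more than the groups next to the axis.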